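`Cc1cc[c:6]([C:2]([NH:1][c:8]2c3nc(-c4ccccc4)cn3cc[n:7]2)=[O:3])[cH:5]c1`

A tolyl ring, with its methyl group opposite C6, sits at one end of this molecule, and a phenyl ring sits at the other. Between them lies a fused bicycle, a pyrazine ring sharing an edge with an imidazole, and the phenyl ring hangs from the imidazole part. The tolyl ring reaches the bicycle through an amide link: C6 is bonded to the carbonyl carbon C2, C2 to N1, and N1 to C8 of the pyrazine part, with H1 on N1 and N7 beside C8.

`Cc1cc[c:6]([C:2]([NH:1][c:8]2c3nc(-c4ccccc4)cn3cc[n:7]2)=[O:3])[cH:5]c1`

The moving part is the bond C2-N1, with the carbonyl and tolyl ring at one end and H1 and the bicycle at the other. What happens here is a turn about the bond from carbon to nitrogen in an N-aryl amide. Every bond stays in place, and the drawing reads alike at start and end. The coordinates and energies stem from a neural network potential, OrbMol v2.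

The forecaster began with the axis, where the lone pair of N1 feeds the carbonyl, and reasoned that N1 also gives into C8, an electron-poor carbon flanked by N7 and the fused imidazole, which ought to bring the barrier under that of an ordinary secondary amide. The start was read as the poorer cis-type amide, with H1 beside O3, C8 next to the tolyl ring, the aromatic groups crowded and the tolyl ring turned out of the carbonyl plane, and it was placed above the end form, which took something off the climb. The end form was granted only a limited gain, as O3 there met ring nitrogen lone pairs, though H1 could lean toward a ring nitrogen. At the saddle the forecaster pictured the amide plane at right angles, with N1 a little pyramidal and still conjugated with the heteroaryl ring, while the tolyl ring came flatter toward C2-O3 to make up for the loss. With amide resonance gone, the axis was taken to stretch and C2-O3 to tighten a little. The barrier was then built from a full anilide value, cut down for the strain at the start and for the electron-poor ring.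

Counting starts at the starting minimum, in gas-phase electronic energy, unless noted. The turn takes a climb of 6.9 kcal/mol in electronic energy to the saddle point and carries 7.1 kcal/mol as the free energy of activation at 298 K (low modes treated after Grimme). The path was traced from one initial conformer. The forecast of 12.5 kcal/mol for the barrier in electronic energy came out 5.6 kcal/mol too high. The end lies at -0.1 kcal/mol in electronic energy against the start, which counts as level. In free energy at 298 K, end minus start is -0.4 kcal/mol. The potential was fitted to ωB97M-V in def2-TZVPD.

Now follow the groups around the axis. The side of O3 is held by H1 in the first minimum and by C8 in the second minimum. In the first minimum the torsion O3-C2-N1-H1 is about 15°, at the transition state 80°, in the second minimum about 165°. The dihedral angle O3-C2-N1-C8 moves from about -145° in the first minimum to -66° at the transition state and to about -5° in the second minimum. At the saddle point both groups on N1 lean toward O3, one on each face of the carbonyl plane. C2-N1 runs from 1.40 Å through 1.45 Å at the transition state to 1.39 Å. The guess for the axis at the saddle point, 1.44 Å, ended up 0.01 Å too short. In the first minimum the angle sum at N1 is 357°, at the saddle point about 350°, in the second minimum 359°. The bicycle joins in at its own bond. The departure from flat about N1-C8 reads about 25° at the transition state, against about 0° in the first minimum and about 15° in the second minimum. C2-C6 is 1.49 Å in the first minimum, 1.48 Å at the saddle and 1.50 Å in the second minimum. C6-C2 turns as well on the way, and the departure from flat about C6-C2 passes from about 35° through about 5° at the saddle point to about 20°. Only one of the two ways over the top was computed.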